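`C[C@H:2]1[CH:6]=[C:9](F)[CH2:3][O:7][C:5]1=O` carries a methyl group on C2, which is bonded to the carbonyl carbon C5, and a fluorine on the alkene carbon C9, which is bonded to the methylene carbon C3. The ring oxygen O7 closes the link between C3 and C5. The reaction under discussion is `C[C@H:2]1[CH:6]=[C:9](F)[CH2:3][O:7][C:5]1=O>>C/[CH:2]=[CH:6]/[C:9](F)=[CH2:3].O=[C:5]=[O:7]`. As drawn, from left to right, this step is a retro-hetero-Diels-Alder loss of carbon dioxide from a 3,6-dihydro-2-pyranone to a diene. C2-C5 and C3-O7 break, C2-C6, C9-C3 and O7-C5 rise to double bonds, and C6-C9 drops to a single bond.

The forecaster pictured six electrons moving in a closed loop. The forecaster reasoned that the two sigma bonds would have to stretch before the new pi bonds and the stability of carbon dioxide could be felt. It expected the methyl group to stabilise the developing alkene character at its carbon. The forecaster argued that the conjugated diene and the strong carbon-oxygen double bonds of carbon dioxide would outweigh the two lost sigma bonds, and it expected the step to release energy.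

Barriers are counted from the reactant at its lowest located minimum; unless something else is named they are given in electronic energy, in the gas phase, at ωB97M-V/def2-TZVP//B3LYP-D3(BJ)/def2-SVP. For the saddle point of this step, the calculation gives a barrier in electronic energy above the reactant at its lowest located minimum at ωB97M-V/def2-TZVP//B3LYP-D3(BJ)/def2-SVP in the gas phase that comes to 46.8 kcal/mol. The blind forecast of 41.0 kcal/mol for the barrier in electronic energy above the reactant at its lowest located minimum at ωB97M-V/def2-TZVP//B3LYP-D3(BJ)/def2-SVP in the gas phase came out 5.8 kcal/mol too low. Between the two sides of the reaction stands a reaction energy in electronic energy between the separate, relaxed molecules of the two sides at ωB97M-V/def2-TZVP//B3LYP-D3(BJ)/def2-SVP in the gas phase that comes to -3.9 kcal/mol. The blind forecast of -14.0 kcal/mol for the reaction energy in electronic energy between the separate, relaxed molecules of the two sides at ωB97M-V/def2-TZVP//B3LYP-D3(BJ)/def2-SVP in the gas phase came out 10.1 kcal/mol too low.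

The same saddle point can be quoted in other kinds of energy. Zero-point energy comes in with a barrier in electronic energy with zero-point energy above the reactant at its lowest located minimum at ωB97M-V/def2-TZVP//B3LYP-D3(BJ)/def2-SVP in the gas phase that comes to 44.0 kcal/mol. The next kind gives a barrier in enthalpy above the reactant at its lowest located minimum at ωB97M-V/def2-TZVP//B3LYP-D3(BJ)/def2-SVP in the gas phase that comes to 44.1 kcal/mol. Entropy then enters with a barrier in free energy (harmonic, 1 atm) above the reactant at its lowest located minimum at ωB97M-V/def2-TZVP//B3LYP-D3(BJ)/def2-SVP in the gas phase that comes to 44.9 kcal/mol.

The treatment of low modes after Grimme gives each vibration an entropy between that of a harmonic oscillator and that of a free rotor, the closer to the rotor the softer the vibration, while zero-point energy and enthalpy stay harmonic. That treatment gives a barrier in free energy (low modes after Grimme, 1 atm) above the reactant at its lowest located minimum at ωB97M-V/def2-TZVP//B3LYP-D3(BJ)/def2-SVP in the gas phase that comes to 44.2 kcal/mol. The standard state is the final item of this series: the harmonic treatment gives a barrier in free energy (harmonic, 1 M) above the reactant at its lowest located minimum at ωB97M-V/def2-TZVP//B3LYP-D3(BJ)/def2-SVP in the gas phase that comes to 44.9 kcal/mol, and the treatment after Grimme gives a barrier in free energy (low modes after Grimme, 1 M) above the reactant at its lowest located minimum at ωB97M-V/def2-TZVP//B3LYP-D3(BJ)/def2-SVP in the gas phase that comes to 44.2 kcal/mol.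

There remains the question of where the count begins. The path itself starts from a minimum of its own, and from that point the calculation has a barrier in electronic energy above the minimum at the reactant end of the path at ωB97M-V/def2-TZVP//B3LYP-D3(BJ)/def2-SVP in the gas phase that comes to 46.8 kcal/mol.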